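The forecaster thought of one concerted fragmentation on seeing the bridged lactone. I read the drawing next, one atom at a time. The reactant is `C[C:2]1=[C:10](C=O)[C@:4]2(C(F)(F)F)[CH:1]=[CH:3][C@H:7]1[O:8][C:5]2=O`. C4 is a bridgehead. It carries the trifluoromethyl group and is bonded to the carbonyl carbon C5. C7 is the other bridgehead. It carries one hydrogen and is bonded to the ring oxygen O8. C5 and O8 make up one bridge between these two carbons. C1 and C3 make up a second bridge, with a double bond between them. C2 and C10 make up the third, again with a double bond. C2 bears a methyl group. C10 bears the aldehyde group. I am sure of that much.

Now the change itself. C4-C5 breaks. C7-O8 breaks. C5 leaves with both of its oxygens as carbon dioxide. What stays behind is a benzene ring bearing the methyl, aldehyde and trifluoromethyl groups. The ring of that product has six members.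

Back to the forecaster's line of thought. The forecaster reasoned that the new benzene ring and the release of carbon dioxide would make the step strongly exothermic. The forecaster inferred the height of the barrier from that driving force and the concerted course. The forecaster expected both bridge bonds to be well stretched at the transition state. It reasoned that C4-C5 should be the longer of the two. The forecaster argued that a carbon-carbon bond must travel farther from its equilibrium length to reach the same degree of breaking. It thought that the quaternary centre bearing the trifluoromethyl group would favour the lengthening of C4-C5. It reasoned that C7-O8 should stretch easily as a polar carbon-oxygen bond. It judged that the transition state should be central.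

I turn to the calculation now, and I start with the height of the climb. Unless something else is named, an energy here is an electronic energy at ωB97M-V/def2-TZVP on geometries from B3LYP-D3(BJ)/def2-SVP in the gas phase, and a barrier is counted from the minimum at the reactant end of the path. The calculation gives a barrier of 22.2 kcal/mol in electronic energy above the minimum at the reactant end of the path at ωB97M-V/def2-TZVP//B3LYP-D3(BJ)/def2-SVP in the gas phase. The blind forecast of 26.0 kcal/mol for the barrier in electronic energy above the minimum at the reactant end of the path at ωB97M-V/def2-TZVP//B3LYP-D3(BJ)/def2-SVP in the gas phase was 3.8 kcal/mol too high.

Where does the path end? I note a reaction energy in electronic energy between the minima at the two ends of the path at ωB97M-V/def2-TZVP//B3LYP-D3(BJ)/def2-SVP in the gas phase that comes to -46.6 kcal/mol. And what lies between the two ends? The path runs in one stage. Its top is a saddle point with a single imaginary frequency of 611i cm-1. I check how that motion is shared between the two bridge bonds. C4-C5 makes up 50% of the stretching of the two breaking bonds in the imaginary mode, and C7-O8 makes up 50% of the stretching of the two breaking bonds in the imaginary mode.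

I take the carbon-carbon bridge bond now. The optimised structures have C4-C5 measuring 1.56 Å at the reactant end of the path and C4-C5 measuring 1.81 Å at the transition state. The forecast of 2.20 Å for C4-C5 was 0.39 Å too long.

The carbon-oxygen bridge bond is next. Here the calculation has C7-O8 measuring 1.46 Å at the reactant end of the path and C7-O8 measuring 1.91 Å at the transition state. The forecast of 2.05 Å for C7-O8 was 0.14 Å too long, which counts as a hit. The guess that C4-C5 would be the longer of the two does not hold: C7-O8 is the longer at the transition state.

Lengths are settled, so I move on to bonding. The bond orders are of Wiberg's kind, in the IAO basis and the charges are IAO charges, at B3LYP-D3(BJ)/def2-SVP. The saddle point has a bond order of 0.59 for C4-C5 at the transition state and a bond order of 0.44 for C7-O8. The departing unit has a bond order of 1.43 for O8-C5. Around the ring I find a bond order of 1.11 for C4-C1, a bond order of 1.06 for C4-C10 and a bond order of 1.19 for C3-C7. The remaining ring bonds show a bond order of 1.13 for C7-C2, a bond order of 1.68 for C1-C3 and a bond order of 1.58 for C10-C2.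

How far have the two bridge bonds come? C4-C5 stands at 33% of its change in bond order, and C7-O8 stands at 51% of its change in bond order. On average the two breaking bonds stand at 42% of their change in bond order. On the look of the transition state, the blind forecast that the transition state would be central holds: the saddle point is central.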